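Which bonds have to be made and broken to get from the left side to the right side of `COc1ccc(-[n:1]2[n:7][cH:4][n:2][n:8]2)cc1>>COc1ccc([N-:1][N+:7]#[CH:4])cc1.[N:2]#[N:8]`?

C4-N2 and N1-N8 are the two bonds that break, and both lie in the ring of the reactant. The step drawn here, read from left to right, is a loss of dinitrogen from a 2-substituted tetrazole to a nitrile imine. The reactant, `COc1ccc(-[n:1]2[n:7][cH:4][n:2][n:8]2)cc1`, is a five-membered ring of four nitrogen atoms and one carbon atom, in which C4 stands between N7 and N2, and N1 stands between N7 and N8. N1 carries a para-methoxyphenyl group, and C4 carries a hydrogen. No pair of atoms that stands apart in the reactant is bonded on the product side, so the new features there lie in bonds already present. The two cuts separate the pair N2 and N8 from the rest of the ring, and the ring is gone. One product is `[CH:4]#[N+:7][N-:1]c1ccc(OC)cc1`, the nitrile imine, an open chain running from N1 through N7 to C4. In it C4-N7 is drawn as a triple bond, N7 bears a formal positive charge and N1 a formal negative charge. The other product is `[N:2]#[N:8]`, dinitrogen, built from N2 and N8 alone, with N2-N8 drawn as a triple bond.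

The two reaction energies told here are taken between the separate, relaxed molecules of the two sides, as the product side's energy less the reactant side's; throughout this class one molecule becomes two; a single level serves throughout, B3LYP-D3(BJ)/def2-SVP in the gas phase, for geometries and harmonic frequencies too; each species counts as an ideal gas at 1 atm, 298.15 K. This step's reaction energy is 22.2 kcal/mol in electronic energy and 6.0 kcal/mol in free energy: a correction of -16.2 kcal/mol. By itself the entropy term is -12.3 kcal/mol: each of the two products has translation and rotation of its own, where the one reactant had a single share; zero-point energy and thermal enthalpy make up the other -3.9 kcal/mol of the correction. Across all classes, over 8,144 computed steps in which one molecule becomes two (none larger than 24 non-hydrogen atoms), the median of the corrections is -15.1 kcal/mol and four in five fall between -17.1 kcal/mol and -13.3 kcal/mol; where no class is known, take 15.1 kcal/mol off the electronic reaction energy and keep a margin of 2.0 kcal/mol. The margin is too narrow for some kinds of splitting, though, which take off about 18 kcal/mol. -16.5 kcal/mol is the median correction of 274 counted steps of this one class; four in five of them lie from -17.2 kcal/mol to -15.7 kcal/mol; this step's own correction lies inside that range. To estimate the reaction energy in free energy of a further step of this class, take 16.5 kcal/mol off its electronic reaction energy and allow 0.8 kcal/mol, as far as that range reaches from the median; the margins told here describe the correction's spread, not the reaction energy's accuracy. For this step the count of molecules alone leads to 7.1 kcal/mol, the calculation to 6.0 kcal/mol: a gap of 1.1 kcal/mol, inside the count's margin of 2.0 kcal/mol. The class's rule on this step: 22.2 kcal/mol less 16.5 kcal/mol gives 5.7 kcal/mol, 0.3 kcal/mol from the computed 6.0 kcal/mol, inside the class's margin of 0.8 kcal/mol; the nearer estimate is the class's.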